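The bonds to be made and broken can be read from `O=[N+]([O-])c1ccc([C:2](=[O:6])[SiH3:3])cc1>>O=[N+]([O-])c1ccc([C:2][O:6][SiH3:3])cc1`: Si3-O6 has to form and Si3-C2 has to break, while C2-O6 drops to a single bond. The step drawn here, read from left to right, is a 1,2-shift of silicon from carbon to oxygen in an acylsilane. The reactant `[O:6]=[C:2]([SiH3:3])c1ccc([N+](=O)[O-])cc1` has three neighbours at the carbonyl carbon C2: O6, joined by a double bond; Si3, joined by a single bond; and one carbon of a benzene ring. O6 has C2 as its sole neighbour on this side of the arrow. Si3 bears three hydrogens, and its three silicon-hydrogen bonds stand unchanged on both sides. The benzene ring has six carbons, of which four bear hydrogen. The two others are the carbon joined to C2 and, para to it, the carbon that bears the nitro group. That group is drawn with a positively charged nitrogen, one oxygen joined by a double bond and one negatively charged oxygen joined by a single bond, and these two formal charges cancel in a neutral molecule. The ring and the nitro group are drawn alike on both sides of the arrow, and their bonds stand outside the list of bonds that change. The three reacting atoms are C2, O6 and Si3, and they stand in a chain in both structures, with C2 at the centre of the reactant's chain and O6 at the centre of the product's. In the product `O=[N+]([O-])c1ccc([C:2][O:6][SiH3:3])cc1` the new bond is Si3-O6: O6 bears two single bonds, to C2 and to Si3, and C2 bears two neighbours, O6 and the ring carbon. Geometries from B3LYP-D3(BJ)/def2-SVP; on them electronic energies in the gas phase, barriers from the reactant at its lowest located minimum. 29.5 kcal/mol at M06-2X/def2-TZVP, 29.4 kcal/mol at ωB97M-V/def2-TZVP: this step's barrier moves by -0.1 kcal/mol between the two. Of its class 43 steps are computed alike: for them that move has a median of -0.2 kcal/mol, and eight of ten lie between -0.5 kcal/mol and 0.0 kcal/mol: this step lies inside that span. A small median move, -0.2 kcal/mol: what counts on a next step of this class computed alike is the allowance, 0.3 kcal/mol around the barrier at M06-2X/def2-TZVP with the median added: it held in eight of ten or more of these steps. For this step too the sum came within the allowance: 29.3 kcal/mol, 0.1 kcal/mol from its barrier at ωB97M-V/def2-TZVP; with nothing added the two barriers lie 0.1 kcal/mol apart; this step is itself among the 43 steps counted.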